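In `C[S@:3](=[O:8])[C@@H:2]1C(=O)CCC[CH2:6]1>>C[S:3][OH:8].O=C1CCC[CH:6]=[CH:2]1`, H6-O8 has to be made, and H6-C6 and C2-S3 have to be broken. The step drawn here, read from left to right, is a sulfoxide syn elimination. The reactant is a six-membered cyclic ketone with a methylsulfinyl substituent. That substituent stands on C2, the ring carbon joined to the carbonyl carbon, and its sulfur, S3, carries the methyl group and O8. C2 bears one hydrogen and has C6 as its other ring neighbour. C6 is a ring methylene carbon, and H6 is one of its two hydrogens. S3 and C2 are both stereocentres as drawn. H6 passes from C6 to O8, and S3 leaves the ring with its methyl group and its oxygen. One product is methanesulfenic acid, in which S3 is bonded to the methyl group and to O8, and O8 is bonded to the former H6. The sulfur-oxygen bond, drawn double in the reactant, is drawn single in this acid. The other product is cyclohexenone, in which C6-C2 rises to a double bond, and C2 and C6 each carry one hydrogen. Neither product has a stereocentre. Reaction energies are differences between the separate, relaxed molecules of the two sides; the geometries come from B3LYP-D3(BJ)/def2-SVP and stay the same at both levels; the energies are electronic, in the gas phase. The reaction energy of this step is 0.2 kcal/mol at B3LYP/def2-SVP, 7.4 kcal/mol at B3LYP-D3(BJ)/def2-SVP: a shift of +7.2 kcal/mol. Within the class, over 87 counted steps, the same change of level shifts the reaction energy by +7.5 kcal/mol in the median, by +6.2 kcal/mol to +11.4 kcal/mol in eight of ten; this step, one of those counted, lies inside that span. With a further step of this class in hand, add 7.5 kcal/mol to its reaction energy at B3LYP/def2-SVP to estimate the one at B3LYP-D3(BJ)/def2-SVP, usually to within 3.9 kcal/mol, as far as that span reaches from the median; what the margin covers is the shift's spread among the counted steps, not the error of either level. Worked on this step, 0.2 kcal/mol plus 7.5 kcal/mol makes 7.7 kcal/mol; the value computed at B3LYP-D3(BJ)/def2-SVP is 7.4 kcal/mol; the two values lie 0.3 kcal/mol apart, inside the margin.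

How often such an estimate holds was counted on some computed cases of the class; for further cases it may hold less often.

Oxidised sulfur needs a larger basis than def2-SVP. This step's reaction energy is better taken from ωB97M-V/def2-TZVP, which on the same geometries gives +14.6 kcal/mol.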